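Notes to self on the cycloaddition `[CH:6]#[N+:3][CH2-:5].NC(=O)[CH:4]=[CH2:7]>>NC(=O)[C@H:4]1[CH2:5][N:3]=[CH:6][CH2:7]1`. Start with what sits where. In `[CH:6]#[N+:3][CH2-:5]` the central N3 carries the formal positive charge and has two carbon neighbours: C6, a methine carbon drawn with a triple bond to N3, and C5, a methylene carbon with the formal negative charge. In `NC(=O)[CH:4]=[CH2:7]` the amide group sits on C4, and C7 is the unsubstituted methylene end of the alkene. C6-C7 forms and C5-C4 forms, so the amide-bearing carbon ends up next to C5 in `NC(=O)[C@@H]1CC=NC1`. That product is a five-membered ring as drawn. In the transition state, the amide carbonyl group is s-cis to the reacting C4-C7 double bond.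

Now the guesswork from structures alone. The forecaster reasoned that the filled orbital of the ylide would pair well with the empty orbital of the alkene, which it thought was pulled down by the carbonyl group. It expected bending of the linear ylide to cost some energy, so the barrier should stay above zero. For the reaction energy, the forecaster argued that two pi bonds would be traded for two carbon-carbon sigma bonds and that the charge separation of the ylide would vanish. It therefore expected much energy to be released.

Convention before any number: unless something else is named, an energy here is an electronic energy at ωB97M-V/def2-TZVP on geometries from B3LYP-D3(BJ)/def2-SVP in the gas phase, and a barrier is counted from the separated molecules. For the height of the saddle point, the calculation finds a barrier of 0.8 kcal/mol in electronic energy above the separated molecules at ωB97M-V/def2-TZVP//B3LYP-D3(BJ)/def2-SVP in the gas phase. The blind forecast of 5.0 kcal/mol for the barrier in electronic energy above the separated molecules at ωB97M-V/def2-TZVP//B3LYP-D3(BJ)/def2-SVP in the gas phase lies 4.2 kcal/mol over the calculated value. The product side comes with a reaction energy in electronic energy between the separate, relaxed molecules of the two sides at ωB97M-V/def2-TZVP//B3LYP-D3(BJ)/def2-SVP in the gas phase that comes to -76.7 kcal/mol. On that energy, the blind forecast of -66.0 kcal/mol for the reaction energy in electronic energy between the separate, relaxed molecules of the two sides at ωB97M-V/def2-TZVP//B3LYP-D3(BJ)/def2-SVP in the gas phase lies 10.7 kcal/mol over the calculated value.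

Next, the same saddle point at other levels, which is the thing to remember when quoting this barrier: keeping the structures of the saddle point and of the minima on both sides as B3LYP-D3(BJ)/def2-SVP gave them, the barrier in electronic energy above the separated molecules in the gas phase is -1.4 kcal/mol at B3LYP-D3(BJ)/def2-SVP, 3.4 kcal/mol at B3LYP/6-31G(d), -2.6 kcal/mol at B3LYP-D3(BJ)/6-31G(d), -1.6 kcal/mol at M06-2X/6-31G(d) and 0.8 kcal/mol at ωB97M-V/def2-TZVP. Shifts one at a time, each against the level of the geometry. Leaving out the D3 term, set against B3LYP-D3(BJ)/def2-SVP, B3LYP/6-31G(d)//B3LYP-D3(BJ)/def2-SVP raises the barrier, counted from the separated molecules, by 4.7 kcal/mol, both in electronic energy in the gas phase. With the D3 term kept, set against B3LYP-D3(BJ)/def2-SVP, B3LYP-D3(BJ)/6-31G(d)//B3LYP-D3(BJ)/def2-SVP lowers the barrier, counted from the separated molecules, by 1.3 kcal/mol, both in electronic energy in the gas phase. For the remaining functional, set against B3LYP-D3(BJ)/def2-SVP, M06-2X/6-31G(d)//B3LYP-D3(BJ)/def2-SVP moves the barrier, counted from the separated molecules, by 0.2 kcal/mol, which counts as about the same, both in electronic energy in the gas phase.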